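Which bonds have to be made and which have to go in `[CH:9]#[N+:2][NH-:5].C/[CH:1]=[CH:4]/CO>>C[C@@H:1]1[NH:5][N:2]=[CH:9][C@H:4]1CO`, and what is each molecule on the two sides? As drawn, from left to right, this step is a 1,3-dipolar cycloaddition of a nitrile imine to an alkene. C9-C4 and N5-C1 have to be made, and these two new bonds join the two reactants at both ends. No atom leaves a partner: the triple bond C9-N2 of the reactant is a double bond in the product, and the double bond C4-C1 drops to a single bond. The left-hand reactant is the parent nitrile imine, a chain of three atoms: C9 carries one hydrogen, N2 the formal positive charge, and N5 one hydrogen and the formal negative charge. The right-hand reactant is an alcohol with its alkene drawn trans: C1 bears a methyl group and C4 a hydroxymethyl group. The product is a neutral ring of five atoms in the order C1, N5, N2, C9, C4, and C1 and C4 are stereocentres as drawn. Electronic energies in the gas phase are used throughout; the geometries come from B3LYP-D3(BJ)/def2-SVP and stay the same at both levels; reaction energies are differences between the separate, relaxed molecules of the two sides. This step's reaction energy is -63.6 kcal/mol at B3LYP-D3(BJ)/def2-SVP and -68.9 kcal/mol at ωB97M-V/def2-TZVP; that is a shift of -5.3 kcal/mol. Within the class, over 323 counted steps, the median shift is -5.1 kcal/mol and eight of ten fall between -6.4 kcal/mol and -2.9 kcal/mol; this step, one of those counted, lies inside that span. On a further step of the class, the reaction energy at ωB97M-V/def2-TZVP is estimated as the one at B3LYP-D3(BJ)/def2-SVP less 5.1 kcal/mol; 2.2 kcal/mol is the margin (how far that span reaches from its median); that margin is on the change of level alone. Applied to this step, the rule turns -63.6 kcal/mol into -68.7 kcal/mol (less 5.1 kcal/mol); at ωB97M-V/def2-TZVP the calculation gives -68.9 kcal/mol, 0.2 kcal/mol away, inside the margin.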